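Question: for the rearrangement `C[C:8](=O)[CH2:5][C@:9]1(O)N[O:1]1>>C[C:8](=O)[O:1]N[C:9](O)=[CH2:5]`, which bonds change, in what sequence do they change along the path, and how high is the barrier?

Start from the reactant `C[C:8](=O)[CH2:5][C@:9]1(O)N[O:1]1` as drawn. C9 is a member of a three-membered ring whose other members are a nitrogen and O1. C9 also carries a hydroxyl group and the methylene carbon C5. C5 in turn is bonded to C8, the carbonyl carbon of an acetyl group, which bears a methyl group and the carbonyl oxygen. In the product `[CH2:5]=[C:9](O)N[O:1][C:8](C)=O` the acetyl group sits on O1, the nitrogen links O1 and C9, and the small ring is gone. Reading the two structures against each other gives the list of changes. C8-O1 forms. C5-C8 breaks. C9-O1 breaks. C9-C5 rises to a double bond, and with the hydroxyl group still on C9 the product is an enol. The reacting atoms O1, C8, C5 and C9 form a ring of four atoms at the transition state.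

From the structures alone, the forecaster reasoned that the ring bond between C9 and O1 would be the weakest of the set and should give way first. It reasoned that stretching this bond would make O1 more nucleophilic, so that O1 would reach the carbonyl carbon only afterwards. The forecaster pictured an opening of the ring followed by a separate transfer of the acyl group, so the path was expected to run in two stages. The transition state should then sit between an opened ring and an acyl group yet to move, and the forecaster judged its position to be central. The forecaster argued that a carbon-carbon bond to a saturated methylene would be costly to break with little help from the other changes, and it guessed the barrier on those grounds.

Now follow the computed path from the reactant end. Two conventions come in here: the level is B3LYP-D3(BJ)/def2-SVP in the gas phase and the energies are given in electronic energy, unless something else is named; a barrier is counted from the minimum at the reactant end of the path. Further, the bond orders are of Wiberg's kind, in the IAO basis. The thing to look at near the start of the stretch is the distance from O1 to the carbonyl carbon, beside the two bonds that are still in place: 1% into the stretch of the path in which the bonds change, the electronic energy at B3LYP-D3(BJ)/def2-SVP in the gas phase stands at 11.1 kcal/mol above the minimum at the reactant end of the path; C8-O1 is 2.26 Å long (bond order 0.06), C5-C8 is 1.54 Å long (0.94), C9-O1 is 1.46 Å long (0.83).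

The next thing to ask is where the top of the path lies. In the calculation, the transition state lies at 48% of the stretch of the path in which the bonds change. On its position: the blind forecast that the transition state would be central holds: judged by how far the bond changes have come, the transition state is central. The climb to this point is a barrier in electronic energy above the minimum at the reactant end of the path at B3LYP-D3(BJ)/def2-SVP in the gas phase that comes to 43.9 kcal/mol. A single-point energy on the same geometries gives a barrier in electronic energy above the minimum at the reactant end of the path at ωB97M-V/def2-TZVP//B3LYP-D3(BJ)/def2-SVP in the gas phase that comes to 48.0 kcal/mol. Regarding the height, the blind forecast of 30.0 kcal/mol for the barrier in electronic energy above the minimum at the reactant end of the path at B3LYP-D3(BJ)/def2-SVP in the gas phase came out 13.9 kcal/mol too low.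

How do the three bonds stand relative to each other? For the ring bond, C9-O1 is half changed at 30% of the stretch of the path in which the bonds change. For the acyl carbon's two partners, C5-C8 is half changed at 53% of that stretch, and C8-O1 is half changed at 55% of that stretch. Turning to the sequence: the blind forecast that C9-O1 would change before C8-O1 along the path holds: along the path C8-O1 lags behind C9-O1. The forecast that the path would run in two stages does not hold: along the path the bonds change in one stage.

Beyond the top, what remains to inspect is the acetyl group's link to O1 and how far C5 and C9 have parted from their former partners: 76% into the stretch of the path in which the bonds change, the electronic energy at B3LYP-D3(BJ)/def2-SVP in the gas phase stands at 26.6 kcal/mol above the minimum at the reactant end of the path; C8-O1 is 1.56 Å long (bond order 0.77), C5-C8 is 2.26 Å long (0.14), C9-O1 is 2.13 Å long (0.03).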